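In `CC[C:8]#[N+:3][N-:6]C` the carbon C8 carries an ethyl group and is drawn with a triple bond to N3, which bears the positive formal charge; the neighbouring N6 bears the negative charge and a methyl group. In `C[C:2]#[C:1]Br` the alkyne carbon C1 holds a bromine atom and C2 holds a methyl group. The product `CC[c:8]1[n:3][n:6](C)[c:2](C)[c:1]1Br` is a five-membered ring.

Which bonds must change to get there? C8-C1 forms and N6-C2 forms. These are the two new bonds of the step, and with them the ethyl group ends up next to the bromine and the two methyl groups end up side by side.

How high is the saddle point, and what does that height mean once the kind of energy is named? A convention comes before any figure: unless something else is named, an energy here is an electronic energy at ωB97M-V/def2-TZVP on geometries from B3LYP-D3(BJ)/def2-SVP in the gas phase, and a barrier is counted from the separated molecules. For the bare electronic energy the calculation finds a barrier in electronic energy above the separated molecules at ωB97M-V/def2-TZVP//B3LYP-D3(BJ)/def2-SVP in the gas phase that comes to 7.2 kcal/mol.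

What does the zero-point energy do to it? With it included, the result is a barrier in electronic energy with zero-point energy above the separated molecules at ωB97M-V/def2-TZVP//B3LYP-D3(BJ)/def2-SVP in the gas phase that comes to 8.1 kcal/mol.

And the enthalpy? The enthalpy of activation is the difference in enthalpy between the saddle point and the starting molecules, that is, the electronic energy together with the zero-point and thermal terms of each. For this step the computed value is a barrier in enthalpy above the separated molecules at ωB97M-V/def2-TZVP//B3LYP-D3(BJ)/def2-SVP in the gas phase that comes to 7.8 kcal/mol.

What happens on going to free energy? The harmonic treatment yields a barrier in free energy (harmonic, 1 atm) above the separated molecules at ωB97M-V/def2-TZVP//B3LYP-D3(BJ)/def2-SVP in the gas phase that comes to 19.9 kcal/mol. As a shift, going from electronic energy to free energy (harmonic, 1 atm) at B3LYP-D3(BJ)/def2-SVP in the gas phase raises the barrier, counted from the separated molecules, by 12.7 kcal/mol.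

Does the handling of the low modes matter? With that treatment the saddle point stands at a barrier in free energy (low modes after Grimme, 1 atm) above the separated molecules at ωB97M-V/def2-TZVP//B3LYP-D3(BJ)/def2-SVP in the gas phase that comes to 20.3 kcal/mol.

What does the standard state change? The harmonic figure becomes a barrier in free energy (harmonic, 1 M) above the separated molecules at ωB97M-V/def2-TZVP//B3LYP-D3(BJ)/def2-SVP in the gas phase that comes to 18.0 kcal/mol, and beside it stands a barrier in free energy (low modes after Grimme, 1 M) above the separated molecules at ωB97M-V/def2-TZVP//B3LYP-D3(BJ)/def2-SVP in the gas phase that comes to 18.5 kcal/mol.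

What do other levels give on the same geometries? Side by side, the barrier in electronic energy above the separated molecules in the gas phase, always with the saddle point and the minima on both sides as optimised at B3LYP-D3(BJ)/def2-SVP, comes to 3.8 kcal/mol at B3LYP-D3(BJ)/def2-SVP, 2.8 kcal/mol at B3LYP-D3(BJ)/6-31G(d), 6.1 kcal/mol at PBE0-D3(BJ)/def2-TZVP and 7.2 kcal/mol at ωB97M-V/def2-TZVP. Against the level of the geometry, in electronic energy in the gas phase, the change from B3LYP-D3(BJ)/def2-SVP to B3LYP-D3(BJ)/6-31G(d)//B3LYP-D3(BJ)/def2-SVP lowers the barrier, counted from the separated molecules, by 1.1 kcal/mol. Likewise, in electronic energy in the gas phase, the change from B3LYP-D3(BJ)/def2-SVP to PBE0-D3(BJ)/def2-TZVP//B3LYP-D3(BJ)/def2-SVP raises the barrier, counted from the separated molecules, by 2.2 kcal/mol.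

What do the continuum media add? For toluene, going from the gas phase to a conductor-like polarizable continuum model of toluene at B3LYP-D3(BJ)/def2-SVP, in electronic energy, raises the barrier, counted from the separated molecules, by 1.1 kcal/mol, while going from the gas phase to the SMD (solvation model based on density) continuum model of toluene at B3LYP-D3(BJ)/def2-SVP, in electronic energy, raises the barrier, counted from the separated molecules, by 1.3 kcal/mol. For acetonitrile, going from the gas phase to a conductor-like polarizable continuum model of acetonitrile at B3LYP-D3(BJ)/def2-SVP, in electronic energy, raises the barrier, counted from the separated molecules, by 1.9 kcal/mol, and going from the gas phase to the SMD (solvation model based on density) continuum model of acetonitrile at B3LYP-D3(BJ)/def2-SVP, in electronic energy, raises the barrier, counted from the separated molecules, by 1.8 kcal/mol.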